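Which bonds have to be made and which broken is read between the labelled atoms of `[CH:7]#[N+:9][CH2-:2].CC(C)N(C)[C:1]#[N:3]>>CC(C)N(C)[C:1]1=[N:3][CH2:2][N:9]=[CH:7]1`. The step drawn here, read from left to right, is a 1,3-dipolar cycloaddition of a nitrile ylide to a cyano group. Two bonds form, C7-C1 and C2-N3, and no link between two atoms is drawn as broken. The left side holds two molecules. `[CH:7]#[N+:9][CH2-:2]` is the unsubstituted nitrile ylide, a chain of three heavy atoms with N9 at its centre: N9 carries the formal positive charge, and C2, a methylene end, the formal negative charge. C7, at the other end, bears one hydrogen and is triply bonded to N9. `CC(C)N(C)[C:1]#[N:3]` is a cyanamide, with the cyano group on an amino nitrogen that carries a methyl and an isopropyl group. That amino nitrogen stands on C1, while N3, the terminal atom, bears no substituent. The right side holds one molecule, `CC(C)N(C)[C:1]1=[N:3][CH2:2][N:9]=[CH:7]1`, a five-membered ring of C1, N3, C2, N9 and C7 that has no formal charge. C7-C1 joins the ylide's hydrogen-bearing end to the amino-substituted carbon, and C2-N3 joins the methylene end to the terminal nitrogen. What is gone is one bond from each triple bond: C1-N3 is drawn triple on the left and double on the right, and the ylide's triple bond is likewise drawn double in the ring. The level is B3LYP-D3(BJ)/def2-SVP in the gas phase, for geometries and harmonic frequencies too; both reaction energies are differences between the separate, relaxed molecules of the two sides, product side less reactant side; in this class two molecules become one; free energies are for ideal gases at 298.15 K, each species at 1 atm. For this step the calculation gives a reaction energy of -68.3 kcal/mol in electronic energy and of -49.7 kcal/mol in free energy: its correction is +18.6 kcal/mol. By itself the entropy term is +14.1 kcal/mol: of two molecules' translation and rotation only one molecule's is left in the product; the remaining +4.5 kcal/mol of the correction comes from zero-point energy and thermal enthalpy. Over 22,021 computed steps of every class in which two molecules become one (up to 28 non-hydrogen atoms), the middle one of the corrections is +18.1 kcal/mol; four in five stay between +16.1 kcal/mol and +19.7 kcal/mol; so a step of no known class is estimated by its electronic reaction energy plus 18.1 kcal/mol, with 2.0 kcal/mol as the margin. That count is mostly of cycloadditions, though, and a whole class of any kind can lie outside its margin, often at about 15 kcal/mol. For the 39 steps counted in this class alone the correction has a median of +18.8 kcal/mol and spans +18.3 kcal/mol to +19.8 kcal/mol in four cases of five; this step lies inside that range. With the class known, add 18.8 kcal/mol to a further step's electronic reaction energy to get the one in free energy, with a margin of 1.0 kcal/mol, that range's farthest reach from its median; such a margin covers the correction alone and says nothing of how accurate either reaction energy is. This step by the coarser rule: -50.2 kcal/mol, against -49.7 kcal/mol from the calculation, a gap of 0.5 kcal/mol, inside that rule's margin of 2.0 kcal/mol. By the class's median, -68.3 kcal/mol plus 18.8 kcal/mol, the estimate for this step is -49.5 kcal/mol: a gap of 0.2 kcal/mol to the computed -49.7 kcal/mol, inside the class's margin of 1.0 kcal/mol; of the two the class's rule lands nearer.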